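As drawn in `C=C/[CH:2]=[N+:5](/C)[CH2-:8].C[C:3]#[CH:6]>>C=C[C@@H:2]1[N:5](C)[CH2:8][CH:6]=[C:3]1C`, the first molecule carries a vinyl group and one hydrogen on C2, a methyl group on N5, and two hydrogens on C8. N5 bears a formal positive charge, C8 bears a formal negative charge, and C2-N5 is drawn as a double bond. The partner is propyne, with a methyl group on C3 and one hydrogen on C6. Two bonds form in this step, C2-C3 and C8-C6, joining both ends of the chain through N5 to propyne. C2-N5 drops to a single bond, and N5 and C8 lose their formal charges. The triple bond C3-C6 becomes a double bond. The product contains a new ring of five atoms, one of them nitrogen. In it, C2 is a stereocentre bearing one hydrogen and the vinyl group, N5 is a neutral tertiary amine nitrogen, and C8 is a methylene carbon.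

Of this reaction's class 33 reactions are computed by us and summarised on a card (the numbers of one class's reactions, counted together); each is, as drawn, a 1,3-dipolar cycloaddition of an azomethine ylide to an alkyne; these reactions all pair an azomethine ylide with a terminal alkyne; where a reaction has more than one path, the card counts the one that bonds the substituted carbon of the alkyne to the substituted carbon end of the dipole and takes the dipole in the form with the group on its substituted carbon end trans to its N-methyl group; in all they have 8 to 11 non-hydrogen atoms. A barrier counts from the separated molecules; all energies are electronic, at ωB97M-V/def2-TZVP//B3LYP-D3(BJ)/def2-SVP in the gas phase. From -1.0 kcal/mol to 3.8 kcal/mol run the middle eight tenths of the card's barriers; the median of all is 1.0 kcal/mol; where a barrier bears a minus sign the saddle point lies below the separated molecules. The card checks itself: one member is left out and estimated by the median of the rest, and so each in turn; the mean miss is 1.9 kcal/mol, and for 58% of the members the estimate comes within two kcal/mol. Left out in its turn, this reaction is given 0.9 kcal/mol. This reaction's calculated barrier is 2.6 kcal/mol. Against the card's middle eight tenths this barrier lies inside the span. At 1.7 kcal/mol too low, the estimate's miss is about as large as the card's mean error of 1.9 kcal/mol. The two forming bonds go by length on the card: the shorter of each reaction with the shorter ones, the longer with the longer; at the saddle point, the shorter forming bond (C8-C6 here) measures 2.29 Å to 2.53 Å in eight of ten of the card's reactions, 2.44 Å by the card's estimate and 2.29 Å in the calculation; the longer forming bond (C2-C3 here) measures 2.52 Å to 2.72 Å in eight of ten of the card's reactions, 2.60 Å by the card's estimate and 2.67 Å in the calculation.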